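In `[CH:8]#[N+:6][CH2-:5].C/[CH:7]=[N:3]/C>>C[C@H:7]1[CH:8]=[N:6][CH2:5][N:3]1C`, the methyl groups stand on the imine `C/[CH:7]=[N:3]/C`: one on C7, which also bears a hydrogen, and one on N3. The nitrile ylide `[CH:8]#[N+:6][CH2-:5]` carries hydrogens alone at its two reacting carbons, one on C8 and two on C5. As drawn, from left to right, this step is a 1,3-dipolar cycloaddition of a nitrile ylide to an imine. In the ylide as drawn, N6 lies between C8 and C5 and is joined to C8 by a triple bond; the formal charges are positive on N6 and negative on C5. The imine joins its reacting atoms, C7 and N3, by a double bond. The product `C[C@H:7]1[CH:8]=[N:6][CH2:5][N:3]1C` is a ring of five atoms, three carbons and two nitrogens, with no formal charge. The new bonds are C8-C7 and C5-N3. C7-N3 drops to a single bond. The triple bond of the ylide is a double bond in the ring. No bond between two atoms is gone. C7 is a stereocentre as drawn, and C5 is a methylene carbon between N6 and N3. The energies are electronic, in the gas phase; only the level of the energy changes: the geometries are those of B3LYP-D3(BJ)/def2-SVP; a reaction energy is the difference between the separate, relaxed molecules of the two sides. This step's reaction energy is -59.9 kcal/mol at B3LYP-D3(BJ)/def2-SVP and -54.5 kcal/mol at B3LYP-D3(BJ)/def2-TZVP: a shift of +5.4 kcal/mol. Among the 45 steps counted for this class, the median shift is +5.9 kcal/mol, with eight of ten between +5.2 kcal/mol and +7.0 kcal/mol; this step is among those counted and lies inside that span. As to a further step of the class, the reaction energy at B3LYP-D3(BJ)/def2-TZVP is estimated as the one at B3LYP-D3(BJ)/def2-SVP plus 5.9 kcal/mol; the margin is 1.1 kcal/mol, that span's farthest reach from its median; that margin is on the change of level alone. Applied to this step, the rule turns -59.9 kcal/mol into -54.0 kcal/mol (plus 5.9 kcal/mol), where B3LYP-D3(BJ)/def2-TZVP gives -54.5 kcal/mol; the difference, 0.5 kcal/mol, is inside the margin. On the same geometries the more reliable ωB97M-V/def2-TZVP gives this step a reaction energy of -64.9 kcal/mol.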